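`C[C:2]#[N+:1][C-:6](c1ccoc1)[CH:3]=[CH2:7]`

The one bond to make is C2-C7, and nothing has to break outright, as the drawing shows: `C[C:2]#[N+:1][C-:6](c1ccoc1)[CH:3]=[CH2:7]>>C[C:2]1=[N:1][C:6](c2ccoc2)=[CH:3][CH2:7]1`. The remaining changes fall on bonds that stay. C2-N1 drops to a double bond, C3-C7 drops to a single bond, and C6-C3 rises to a double bond. N1 carries a plus charge and C6 a minus charge in the reactant, and both atoms are neutral in the product. The furan ring rides along on C6, the methyl group on C2. The product carries a five-membered ring.

As drawn, from left to right, this step is a 1,5-electrocyclisation of a C-vinyl nitrile ylide.

I read a barrier the way I read a yield: first I ask what was counted. How high is the saddle point above the starting material? And how does that figure move from one kind of energy to the next?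

What follows is electronic energy at ωB97M-V/def2-TZVP on geometries from B3LYP-D3(BJ)/def2-SVP in the gas phase wherever nothing else is named, with each barrier counted from the reactant at its lowest located minimum. On that footing the step has a 9.2 kcal/mol barrier in electronic energy above the reactant at its lowest located minimum at ωB97M-V/def2-TZVP//B3LYP-D3(BJ)/def2-SVP in the gas phase.

Now add the vibrations. With zero-point energy counted, the step has an 8.8 kcal/mol barrier in electronic energy with zero-point energy above the reactant at its lowest located minimum at ωB97M-V/def2-TZVP//B3LYP-D3(BJ)/def2-SVP in the gas phase. Seen as a shift, going from electronic energy to electronic energy with zero-point energy at B3LYP-D3(BJ)/def2-SVP in the gas phase moves the barrier, counted from the reactant at its lowest located minimum, by 0.4 kcal/mol, which counts as about the same.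

The enthalpy of activation is the heat content of the saddle point minus the heat content of the reactant, with vibrations and thermal motion counted in. In enthalpy the step has an 8.1 kcal/mol barrier in enthalpy above the reactant at its lowest located minimum at ωB97M-V/def2-TZVP//B3LYP-D3(BJ)/def2-SVP in the gas phase. As a shift, going from electronic energy to enthalpy at B3LYP-D3(BJ)/def2-SVP in the gas phase lowers the barrier, counted from the reactant at its lowest located minimum, by 1.1 kcal/mol.

Free energy comes next, and two choices enter there: the treatment of the low modes and the standard state. The plain harmonic treatment gives a 9.7 kcal/mol barrier in free energy (harmonic, 1 atm) above the reactant at its lowest located minimum at ωB97M-V/def2-TZVP//B3LYP-D3(BJ)/def2-SVP in the gas phase. The low modes after Grimme give a 9.6 kcal/mol barrier in free energy (low modes after Grimme, 1 atm) above the reactant at its lowest located minimum at ωB97M-V/def2-TZVP//B3LYP-D3(BJ)/def2-SVP in the gas phase. At the molar standard state, the harmonic treatment gives a 9.7 kcal/mol barrier in free energy (harmonic, 1 M) above the reactant at its lowest located minimum at ωB97M-V/def2-TZVP//B3LYP-D3(BJ)/def2-SVP in the gas phase. The low modes after Grimme at that standard state give a 9.6 kcal/mol barrier in free energy (low modes after Grimme, 1 M) above the reactant at its lowest located minimum at ωB97M-V/def2-TZVP//B3LYP-D3(BJ)/def2-SVP in the gas phase. Written as a shift, going from electronic energy to free energy (harmonic, 1 M) at B3LYP-D3(BJ)/def2-SVP in the gas phase moves the barrier, counted from the reactant at its lowest located minimum, by 0.5 kcal/mol, which counts as about the same.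

That leaves the question of where the step ends up. The ring closure has a reaction energy in electronic energy between the minima at the two ends of the path at B3LYP-D3(BJ)/def2-SVP in the gas phase that comes to -44.3 kcal/mol. The step has a reaction energy in electronic energy between the minima at the two ends of the path at ωB97M-V/def2-TZVP//B3LYP-D3(BJ)/def2-SVP in the gas phase that comes to -53.5 kcal/mol.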